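Bonds to make in `F/[CH:8]=[CH:9]/[CH:1]=[CH2:3].C/[CH:4]=[CH:6]/C=O>>C[C@H:4]1[CH2:3][CH:1]=[CH:9][C@H:8](F)[C@@H:6]1C=O`: C3-C4 and C8-C6, two new carbon-carbon bonds. Nothing breaks outright as drawn: C4-C6 drops to a single bond, C3-C1 drops to a single bond, C9-C8 drops to a single bond, and C1-C9 rises to a double bond. The product `C[C@H:4]1[CH2:3][CH:1]=[CH:9][C@H:8](F)[C@@H:6]1C=O` is a six-membered ring of C3, C1, C9, C8, C6 and C4, with fluorine on C8, the formyl group on C6 and a methyl group on C4. As drawn, from left to right, this step is a Diels-Alder reaction. At the saddle point the reacting atoms form a ring of six atoms, and its shape is endo, with the formyl group s-cis to the reacting C4-C6 double bond.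

One saddle point, several correct numbers, so I need this straight for later. How high is the barrier, and which barrier do I mean? What does the number do when the kind of energy changes? What does it do when the level changes on the same geometries? What does solvent do? And where does the step land?

Start with the reference convention. The setting, unless another is named: electronic energy, ωB97M-V/def2-TZVP//B3LYP-D3(BJ)/def2-SVP, the gas phase, with a barrier measured from the separated molecules. Here the calculation has a barrier of 18.8 kcal/mol at ωB97M-V/def2-TZVP//B3LYP-D3(BJ)/def2-SVP in the gas phase, in electronic energy, above the separated molecules.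

Now the kinds of energy, one at a time, starting from that bare electronic number. With zero-point energy included, the saddle point stands at a barrier of 21.0 kcal/mol at ωB97M-V/def2-TZVP//B3LYP-D3(BJ)/def2-SVP in the gas phase, in electronic energy with zero-point energy, above the separated molecules. Enthalpy is the next kind, and it comes out as a barrier of 19.9 kcal/mol at ωB97M-V/def2-TZVP//B3LYP-D3(BJ)/def2-SVP in the gas phase, in enthalpy, above the separated molecules. Free energy enters with a barrier of 34.3 kcal/mol at ωB97M-V/def2-TZVP//B3LYP-D3(BJ)/def2-SVP in the gas phase, in free energy (harmonic, 1 atm), above the separated molecules. Treating the low modes after Grimme brings a barrier of 34.6 kcal/mol at ωB97M-V/def2-TZVP//B3LYP-D3(BJ)/def2-SVP in the gas phase, in free energy (low modes after Grimme, 1 atm), above the separated molecules. A standard state for a dissolved molecule is the reference concentration to which its free energy is referred. Changing the standard state brings a barrier of 32.4 kcal/mol at ωB97M-V/def2-TZVP//B3LYP-D3(BJ)/def2-SVP in the gas phase, in free energy (harmonic, 1 M), above the separated molecules.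

Next I hold the structures fixed and swap the method. Keeping the structures of the saddle point and of the minima on both sides as B3LYP-D3(BJ)/def2-SVP gave them, the barrier in electronic energy above the separated molecules in the gas phase is 11.8 kcal/mol at B3LYP-D3(BJ)/def2-SVP, 21.9 kcal/mol at B3LYP/6-31G(d), 11.8 kcal/mol at B3LYP-D3(BJ)/6-31G(d), 10.0 kcal/mol at PBE0-D3(BJ)/def2-SVP and 18.8 kcal/mol at ωB97M-V/def2-TZVP. Pair by pair, with B3LYP-D3(BJ)/def2-SVP as the reference, B3LYP/6-31G(d)//B3LYP-D3(BJ)/def2-SVP gives a barrier, counted from the separated molecules, that is 10.1 kcal/mol higher, in electronic energy in the gas phase. With B3LYP-D3(BJ)/def2-SVP as the reference, PBE0-D3(BJ)/def2-SVP//B3LYP-D3(BJ)/def2-SVP gives a barrier, counted from the separated molecules, that is 1.8 kcal/mol lower, in electronic energy in the gas phase.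

Solvent models come last. Going from the gas phase to the SMD (solvation model based on density) continuum model of acetonitrile at B3LYP-D3(BJ)/def2-SVP, in electronic energy, moves the barrier, counted from the separated molecules, by 0.4 kcal/mol: the two values count as about the same, and going from the gas phase to the SMD (solvation model based on density) continuum model of toluene at B3LYP-D3(BJ)/def2-SVP, in electronic energy, moves the barrier, counted from the separated molecules, by 0.6 kcal/mol: the two values count as about the same.

The step ends with a -39.2 kcal/mol reaction energy at B3LYP-D3(BJ)/def2-SVP in the gas phase, in electronic energy, between the minima at the two ends of the path. The path carries a -42.7 kcal/mol reaction energy at ωB97M-V/def2-TZVP//B3LYP-D3(BJ)/def2-SVP in the gas phase, in electronic energy, between the minima at the two ends of the path.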